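The structures of `CC(=O)[C:6](C)=[N+:8]=[N-:9].c1cc([C:2]#[CH:7])co1>>CC(=O)[C@:6]1(C)[N:8]=[N:9][CH:7]=[C:2]1c1ccoc1` can be read group by group. C6, the carbon end of the diazo unit, carries an acetyl group and a methyl group and is bound to N8, with N9 as the terminal nitrogen. On the alkyne, C2 carries a furan ring and C7 carries a hydrogen. As drawn, from left to right, this step is a 1,3-dipolar cycloaddition of a diazo compound to an alkyne. Two bonds form, C6-C2 and N9-C7, and they close a ring of five atoms: C6, N8, N9, C7 and C2. C6-N8 drops to a single bond, and C2-C7 goes from a triple to a double bond. The transition state treated here is s-trans, with the oxygen of the carbonyl group on the side of its bond to C6 away from the double bond C6-N8.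

From these structures the forecaster reasoned that the acetyl group on C6 would stabilize the dipole and lower its nucleophilicity. The forecaster thought that the methyl group would hinder attack at C6, a carbon that would become quaternary. The furan ring on C2 should offer the alkyne weak activation at best. The forecaster argued that bending the alkyne away from linearity would add to the cost. For the end of the step, the forecaster reasoned that two sigma bonds would replace two pi bonds, and that conjugation in the new ring should help modestly. The forecaster expected energy to be released overall, and it judged that the quaternary carbon should reduce that gain somewhat.

Here the level is ωB97M-V/def2-TZVP//B3LYP-D3(BJ)/def2-SVP in the gas phase, energies are told in electronic energy and a barrier is measured from the separated molecules, save where something else is named. The calculation finds a barrier that comes to 17.8 kcal/mol above the separated molecules, in electronic energy at ωB97M-V/def2-TZVP//B3LYP-D3(BJ)/def2-SVP in the gas phase for this saddle point. The blind forecast of 17.0 kcal/mol for the barrier in electronic energy above the separated molecules at ωB97M-V/def2-TZVP//B3LYP-D3(BJ)/def2-SVP in the gas phase lies 0.8 kcal/mol under the calculated value and counts as a hit.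

A second count of the same saddle point yields a barrier that comes to 24.4 kcal/mol above the complex of the two partners, in electronic energy at ωB97M-V/def2-TZVP//B3LYP-D3(BJ)/def2-SVP in the gas phase. The two starting points can be compared at the level of the geometries too. Counted from the complex of the two partners the barrier in electronic energy at B3LYP-D3(BJ)/def2-SVP in the gas phase is 8.4 kcal/mol higher than counted from the separated molecules. The depth of the complex is no sharp number here: in a double-zeta basis close partners borrow each other's basis functions, and that lowers both the complex and the transition state by a few kcal/mol against the separated molecules.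

The geometries can also stay fixed while the energy is evaluated by other methods. With the saddle point and the minima on both sides kept as optimised at B3LYP-D3(BJ)/def2-SVP, the barrier in electronic energy above the separated molecules in the gas phase comes to 13.4 kcal/mol at B3LYP-D3(BJ)/def2-SVP, 21.8 kcal/mol at B3LYP/6-31G(d), 15.7 kcal/mol at M06-2X/6-31G(d), 12.8 kcal/mol at PBE0-D3(BJ)/def2-SVP and 17.8 kcal/mol at ωB97M-V/def2-TZVP. Taking these one at a time, set against B3LYP-D3(BJ)/def2-SVP, B3LYP/6-31G(d)//B3LYP-D3(BJ)/def2-SVP raises the barrier, counted from the separated molecules, by 8.4 kcal/mol; both barriers are in electronic energy in the gas phase. Next, set against B3LYP-D3(BJ)/def2-SVP, M06-2X/6-31G(d)//B3LYP-D3(BJ)/def2-SVP raises the barrier, counted from the separated molecules, by 2.3 kcal/mol; both barriers are in electronic energy in the gas phase. Finally, set against B3LYP-D3(BJ)/def2-SVP, PBE0-D3(BJ)/def2-SVP//B3LYP-D3(BJ)/def2-SVP moves the barrier, counted from the separated molecules, by 0.6 kcal/mol: the two values count as about the same; both barriers are in electronic energy in the gas phase.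

The path leads on to the ring as drawn. The step has a reaction energy of -45.4 kcal/mol between the minima at the two ends of the path, in electronic energy at ωB97M-V/def2-TZVP//B3LYP-D3(BJ)/def2-SVP in the gas phase. The step also shows a reaction energy of -41.4 kcal/mol between the minima at the two ends of the path, in electronic energy at B3LYP-D3(BJ)/def2-SVP in the gas phase. The calculation adds a reaction energy of -52.1 kcal/mol between the separate, relaxed molecules of the two sides, in electronic energy at ωB97M-V/def2-TZVP//B3LYP-D3(BJ)/def2-SVP in the gas phase. As for the energy of the whole step, the blind forecast of -40.0 kcal/mol for the reaction energy in electronic energy between the separate, relaxed molecules of the two sides at ωB97M-V/def2-TZVP//B3LYP-D3(BJ)/def2-SVP in the gas phase lies 12.1 kcal/mol over the calculated value.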